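`CCC[C:5](=[CH2:1])[N-:3][N+:6]#[C:9]c1ccccc1`

Notes to self on this step. One bond has to be made, C9-C1, and the drawing breaks none: `CCC[C:5](=[CH2:1])[N-:3][N+:6]#[C:9]c1ccccc1>>CCC[C:5]1=[N:3][N:6]=[C:9](c2ccccc2)[CH2:1]1`. On the left, C5 carries the propyl group and is double-bonded to the methylene end C1. C5 is also joined to N3, which bears the negative charge. N3 is bonded to N6, which bears the positive charge, and N6 is triple-bonded to C9, the carbon that carries the phenyl group. So the two ends of the chain are C1 and C9, and joining them closes a ring: C1, C5, N3, N6, C9 and back to C1.

The other drawn changes run along that ring. C5-C1 drops to a single bond. N3-C5 rises to a double bond. C9-N6 is drawn triple on the left and double on the right. On the right, N3 and N6 carry no formal charge, and C9 has C1 as its third neighbour beside N6 and the phenyl carbon. The product, `CCCC1=NN=C(c2ccccc2)C1`, is a neutral five-membered ring.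

The step drawn here, read from left to right, is a 1,5-electrocyclisation of an N-vinyl nitrile imine.

Two reminders for reading on. Unless something else is named, an energy here is an electronic energy at B3LYP-D3(BJ)/def2-SVP in the gas phase, and a barrier is counted from the minimum at the reactant end of the path. Also, by bond order is meant the Wiberg bond order in the IAO basis.

Where does the transition state lie? The transition state lies at 32% of the stretch of the path in which the bonds change. How far has the bond change come by then? Judged by how far the bond change has come at the transition state, 27% (under 40% early, over 60% late), the transition state is early; the per cent of the stretch says where it lies on the way, which is another measure. And the new bond, C9-C1, at that saddle point: how long is it, and what is its bond order? 32% into the stretch of the path in which the bonds change, the electronic energy at B3LYP-D3(BJ)/def2-SVP in the gas phase stands at 17.0 kcal/mol above the minimum at the reactant end of the path; C9-C1 is 2.39 Å long (bond order 0.32).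

How high is the barrier? The calculation gives a barrier in electronic energy above the minimum at the reactant end of the path at B3LYP-D3(BJ)/def2-SVP in the gas phase that comes to 17.0 kcal/mol. Beside it stands a barrier in electronic energy above the minimum at the reactant end of the path at ωB97M-V/def2-TZVP//B3LYP-D3(BJ)/def2-SVP in the gas phase that comes to 13.3 kcal/mol.

The path has a single stage. At what point of the path does C9-C1 pass the middle of its change? C9-C1 reaches half of its change at 49% of the stretch of the path in which the bonds change.

Then C9-C1 once more: 95% into the stretch of the path in which the bonds change, the electronic energy at B3LYP-D3(BJ)/def2-SVP in the gas phase stands at 20.2 kcal/mol below the minimum at the reactant end of the path; C9-C1 is 1.69 Å long (bond order 0.94).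

At 95% of that stretch the path is not yet at its end: the energy there lies 19.8 kcal/mol above the minimum at the product end of the path. The step as a whole comes out with a reaction energy in electronic energy between the minima at the two ends of the path at B3LYP-D3(BJ)/def2-SVP in the gas phase that comes to -40.0 kcal/mol. On the same geometries the more reliable ωB97M-V/def2-TZVP gives this step a reaction energy of -51.0 kcal/mol.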